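`C/[N+:2]([CH2-:9])=[CH:4]\C#N.C[C:5]#[C:8]Br>>C[N:2]1[CH2:9][C:5](C)=[C:8](Br)[C@H:4]1C#N`

`C/[N+:2]([CH2-:9])=[CH:4]\[C:6](C)=O.C[C:5]#[C:8]Br>>C[N:2]1[CH2:9][C:5](C)=[C:8](Br)[C@H:4]1[C:6](C)=O`

The two reactions drawn here belong to one class: read from left to right, each is a 1,3-dipolar cycloaddition of an azomethine ylide to an alkyne.

The single change between the two structures is the group on C4: a cyano group in the cyano member and, in the acetyl member, an acetyl group attached through its carbonyl carbon C6. All other atoms of the two drawings coincide. Each ylide has a central nitrogen, N2, with a formal positive charge; it carries a methyl group, a methylene end C9 with a formal negative charge, and a double bond to C4, which also bears one hydrogen. The partner in both members is a bromoalkyne: C5 and C8 are joined by a triple bond, C5 bears a methyl group and C8 a bromine atom. Two bonds form, C4-C8 and C9-C5, and none breaks as drawn. C8-C5 is drawn double in the product, and the double bond from N2 to C4 is drawn single. The changed group sits directly on C4, an atom that receives a new bond. Each product is a neutral five-membered ring with one nitrogen atom and one carbon-carbon double bond, a dihydropyrrole. Around the ring lie N2, C9, C5, C8 and C4: N2 and C5 keep their methyl groups, C8 keeps its bromine atom, and C4, now a stereocentre, bears hydrogen and the cyano or acetyl group.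

Two barriers that lie 1.0 kcal/mol or less apart count as too close to call; both members' barriers are counted from the separated molecules; the geometries come from B3LYP-D3(BJ)/def2-SVP for both levels; the kind of energy and the medium stay the same throughout: electronic energy, in the gas phase.

At M06-2X/def2-TZVP the barrier is 5.2 kcal/mol for the cyano member and 7.3 kcal/mol for the acetyl member: the two lie 2.1 kcal/mol apart, and the cyano member has the lower barrier.

At ωB97M-V/def2-TZVP one finds a barrier of 4.2 kcal/mol for the cyano member and of 6.1 kcal/mol for the acetyl member, a gap of 1.9 kcal/mol with the cyano member as the lower.

The change from M06-2X/def2-TZVP to ωB97M-V/def2-TZVP moves the cyano member's barrier by -1.0 kcal/mol and the acetyl member's by -1.2 kcal/mol: the gap (the acetyl member's barrier less the cyano member's) goes from +2.1 kcal/mol to +1.9 kcal/mol and so moves by 0.2 kcal/mol.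

For the 77 pairs counted in this class, which 77 reactions make up, a barrier's move has a median size of 0.6 kcal/mol, a gap's move one of 0.2 kcal/mol, and eight of ten gaps move by no more than 0.3 kcal/mol; counted over the 51 pairs whose gap is called at M06-2X/def2-TZVP: the same order at ωB97M-V/def2-TZVP in 45, the other order in none, too close to call in 6; this pair is one of those counted.

As for a further pair of this class, what the gap is at M06-2X/def2-TZVP serves as the estimate at ωB97M-V/def2-TZVP, and 0.3 kcal/mol is what eight of ten keep within; a barrier by itself moves by 0.6 kcal/mol in the median, at least twice as far as a gap (0.2 kcal/mol); these numbers leave aside how near either level comes to the truth.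

With 0.2 kcal/mol, the move of this pair's gap lies within the 0.3 kcal/mol that eight of ten keep; the order of the two holds, with the cyano member the lower at M06-2X/def2-TZVP as at ωB97M-V/def2-TZVP.

How often such an estimate holds was counted on some computed cases of the class; for further cases it may hold less often.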